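Which bonds have to be made and broken in `CCC(C)=[C:8]=[O:9].C[C:4](F)=[C:7]=O>>CC/C(C)=[C:8]1/[O:9][C:7](=O)[C@@:4]1(C)F`? Two bonds form, C4-C8 and C7-O9. No bond breaks: C4-C7 drops to a single bond, and C8-O9 drops to a single bond.

What does each partner bring to these bonds? The structure `CCC(C)=[C:8]=[O:9]` is a ketene whose terminal carbon bears an ethyl and a methyl group; its central carbon is C8, and its oxygen is O9. The structure `C[C:4](F)=[C:7]=O` is a ketene as well: C4 is its terminal carbon, bearing a methyl group and fluorine, and C7 is its central carbon, which bears the oxygen that carries no label.

Which atoms of the two ketenes meet? C4-C8 joins the fluorine-bearing carbon to the central carbon of the ethyl methyl ketene. C7-O9 joins the central carbon of the fluorinated ketene to the oxygen of the other.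

What do these two new bonds build? The product, `CC/C(C)=[C:8]1/[O:9][C:7](=O)[C@@:4]1(C)F`, holds a four-membered ring of three carbons and one oxygen, a lactone. Going round that ring one meets C4, C7, O9 and C8. C7 keeps its unlabelled oxygen as a carbonyl group, and O9 is the ring oxygen of the lactone. C8 stays doubly bonded to the carbon with the ethyl and methyl groups, and that double bond stands outside the ring.

How does each reacting atom's count of neighbours change? C7 and C8 each start with two neighbours and end with three. O9 starts with one and ends with two. C4 starts with three and ends with four different neighbours: the methyl group, fluorine, C7 and C8.

How high is the barrier to this step, and how far does it differ from one calculation to the next?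

Energies are electronic, at B3LYP-D3(BJ)/def2-SVP; the barrier is counted from the complex of the two partners; each number in a solvent rests on single points at the gas-phase geometries and is set against the gas phase; 0.5 kcal/mol or less counts as about the same. The calculation finds a barrier of 19.9 kcal/mol in the gas phase. With the conductor-like model, acetonitrile lowers the barrier by 1.0 kcal/mol; toluene lowers it by 0.5 kcal/mol: the second counts as about the same as in the gas phase. With SMD, acetonitrile lowers the barrier by 0.8 kcal/mol; toluene lowers it by 0.3 kcal/mol: the second counts as about the same as in the gas phase. For each solvent the two continuum models, the conductor-like one and SMD, give barriers within 0.5 kcal/mol of each other.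

Charges are IAO charges. The labelled atoms are C4 and C7 of the fluorinated ketene and C8 and O9 of the ethyl methyl ketene; C4-C8 and C7-O9 form between them, while C4-C7 and C8-O9 each drop to a single bond. At the transition state the labelled atoms bear 0.19 e more charge, signs aside, than at the reactant end of the path. In every 100 steps computed alike whose labelled atoms bear over 0.10 e more charge, signs aside, at the transition state, acetonitrile in the conductor-like model lowers the barrier in 64, raises it in 16 and leaves it about the same in 20: this step belongs to the 64 with the lower barrier; in SMD acetonitrile lowers this step's barrier.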